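Which bonds have to be broken and which made among the labelled atoms of `COC(=O)[C:2]1=[C:9](C(F)(F)F)[C@@H:3]2[C:5](=O)[O:10][C@H:11]1[C:7](F)=[CH:8]2>>O=[C:5]=[O:10].COC(=O)[c:2]1[cH:11][c:7](F)[cH:8][cH:3][c:9]1C(F)(F)F`?

The step drawn here, read from left to right, is a retro-Diels-Alder loss of carbon dioxide from the bicyclic adduct of a 2-pyrone and an alkyne.

Two bonds break, C3-C5 and C11-O10. No bond forms between atoms that are apart in the adduct, `COC(=O)C1=C(C(F)(F)F)[C@H]2C=C(F)[C@@H]1OC2=O`.

What does the skeleton of the adduct look like? Two bridgehead carbons, C3 and C11, each bear one hydrogen. Three bridges of two atoms join them: C2 and C9, drawn with a double bond between them; C8 and C7, also drawn with a double bond; and the carbonyl carbon C5 with the ring oxygen O10.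

What sits at the atoms of the two carbon bridges? C2 carries the methyl ester group and is bonded to C11. C9 carries the trifluoromethyl group and is bonded to C3. C7 carries fluorine and is bonded to C11. C8 carries a hydrogen and is bonded to C3.

Where do the atoms end up? C5 and O10 leave as carbon dioxide, `O=[C:5]=[O:10]`, in which O10-C5 rises to a double bond. The six carbons C2, C9, C3, C8, C7 and C11 make up the benzene ring of `COC(=O)[c:2]1[cH:11][c:7](F)[cH:8][cH:3][c:9]1C(F)(F)F`. C3-C8, C3-C9, C7-C11 and C11-C2, drawn single in the adduct, gain double-bond character. C8-C7 and C9-C2, drawn double in the adduct, are bonds of that benzene ring in the product.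

The zero of every barrier is the reactant at its lowest located minimum; one level serves throughout, B3LYP-D3(BJ)/def2-SVP, and the energies are electronic; every structure stays as optimised in the gas phase; a solvent model changes the energy alone.

The barrier of this step is 16.2 kcal/mol in the gas phase, 16.1 kcal/mol in a conductor-like polarizable continuum model of acetonitrile: a change of -0.1 kcal/mol.

With 367 steps of this class counted, the shift of the barrier has -1.0 kcal/mol as its median and -1.8 kcal/mol to -0.2 kcal/mol as the span of eight in ten; this step belongs to those counted and lies above that span.

When a further step of the class is taken up, the barrier in the gas phase less 1.0 kcal/mol serves as the estimate of the one in the conductor-like model of acetonitrile, in most cases within 0.8 kcal/mol, the farthest that the span runs from its median; the margin tells how well the one medium's barrier can stand in for the other's, nothing on the continuum model's accuracy; the margin of this class is larger than half of its median shift (0.8 kcal/mol against 1.0 kcal/mol): in eight of ten counted steps the barrier shifts the same way, by -1.8 kcal/mol at one end and -0.2 kcal/mol at the other.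

Carried out on this step, the rule gives 16.2 kcal/mol less 1.0 kcal/mol, that is 15.2 kcal/mol; the barrier computed in the conductor-like model of acetonitrile is 16.1 kcal/mol; the gap, 0.9 kcal/mol, lies outside the margin; with nothing taken off the gap would be 0.1 kcal/mol: on this step the rule does worse than leaving the barrier as it is.

How often such an estimate holds was counted on some computed cases of the class; for further cases it may hold less often.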